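In `CC(=O)[N-:8]/[N+:3](C)=[N:5]/C(F)(F)F.FC(F)[C:1]#[CH:4]>>CC(=O)[N:8]1[N:3](C)[N:5](C(F)(F)F)[C:1](C(F)F)=[CH:4]1`, the bonds to be made are N5-C1 and N8-C4, and none of the drawn bonds breaks. The step drawn here, read from left to right, is a 1,3-dipolar cycloaddition of an azimine to an alkyne. The azimine `CC(=O)[N-:8]/[N+:3](C)=[N:5]/C(F)(F)F` is an open chain of three nitrogens with N3 in the middle, joined to N8 by a single bond and to N5 by a double bond. N8 carries the negative formal charge and the acetyl group. N3 carries the positive formal charge and a methyl group. N5 carries a trifluoromethyl group. The alkyne `[CH:4]#[C:1]C(F)F` has a triple bond between C1 and C4: C1 bears a difluoromethyl group, and C4 is the terminal carbon, with one hydrogen. The pairing of the chain ends with the alkyne carbons is specific: N5, the end with the trifluoromethyl group, bonds to C1, the carbon with the difluoromethyl group, and N8, the acetylated end, bonds to C4, the carbon with the hydrogen. In the product `CC(=O)[N:8]1[CH:4]=[C:1](C(F)F)[N:5](C(F)(F)F)[N:3]1C`, N5-N3 drops to a single bond and C1-C4 is a double bond, the one multiple bond of a five-membered ring whose members run N8, N3, N5, C1, C4. The product is drawn with no formal charges, and each of its three nitrogens has three single bonds. Barriers are heights above the separated molecules; no structure was relaxed in a solvent model: each such model acts on the gas-phase geometries as they are; barriers are told in electronic energy, at B3LYP-D3(BJ)/def2-SVP. For this step a barrier of 4.7 kcal/mol in the gas phase stands beside one of 6.1 kcal/mol in a conductor-like polarizable continuum model of toluene: a change of +1.4 kcal/mol. Across the 406 steps counted in this class, the median shift of the barrier is +2.0 kcal/mol; eight of ten lie between +0.8 kcal/mol and +3.3 kcal/mol; this step, itself counted, lies within that span. Should a further step of the class come up, add 2.0 kcal/mol to its barrier in the gas phase to estimate the one in the conductor-like model of toluene, in most cases within 1.3 kcal/mol (so far does the span reach from its median); the margin tells how well the one medium's barrier can stand in for the other's, nothing on the continuum model's accuracy; more than half of the median shift is margin here (1.3 kcal/mol of 2.0 kcal/mol): the direction carries to a further step, the size much less so. With this step's own numbers the rule reads 4.7 kcal/mol plus 2.0 kcal/mol, or 6.7 kcal/mol, while the conductor-like model of toluene gives 6.1 kcal/mol; the gap, 0.6 kcal/mol, lies inside the margin; had nothing been added, 1.4 kcal/mol would lie between the two.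

How often such an estimate holds was counted on some computed cases of the class; for further cases it may hold less often.

On the same geometries the more reliable ωB97M-V/def2-TZVP gives this step a gas-phase barrier of 11.9 kcal/mol.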